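The question is how the reaction `C=C(C)[C:1](=O)[CH2:3]C.C[C:5]#[N:6]>>C=C(C)[C:1](=O)/[N:6]=[C:5](/C)[CH2:3]C` runs, where its transition state lies and how high its barrier stands. The carbonyl carbon C1 carries the oxygen, the isopropenyl group and the ethyl group, whose methylene carbon is C3. The nitrile carbon C5 bears a methyl group and is triple-bonded to N6. As drawn, C3-C5 and C1-N6 form and C3-C1 breaks, so the ethyl group ends up on C5 and N6 ends up on C1. C5-N6 is triple in the nitrile and drawn double in the product. The reacting atoms C1, C3, C5 and N6 form a ring of four atoms at the transition state.

The forecaster reasoned that this arrangement would suffer from poor overlap. It reasoned that a strong carbon-carbon sigma bond to an unactivated primary carbon would have to be cleaved. The forecaster thought the nitrile nitrogen should be only weakly nucleophilic and the ethyl group a poor migrating group. It expected a very high barrier. The forecaster expected the nitrogen lone pair to approach C1 first, so that C1-N6 would change before C3-C1. The forecaster argued that bond breaking would dominate the cost and that the transition state would therefore sit in a central position. It also expected the asynchrony to give a shallow addition-like region ahead of the migration, so that the path would run in two stages through a single transition state.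

Now to the path. For all that comes next, the level is B3LYP-D3(BJ)/def2-SVP in the gas phase and the energies are given in electronic energy, unless something else is named; a barrier is counted from the complex of the two partners. Likewise, by bond order is meant the Wiberg bond order in the IAO basis, by charge the IAO charge. The bonds to look at on the climb are C3-C5, C1-N6 and C3-C1. 26% into the stretch of the path in which the bonds change, the electronic energy at B3LYP-D3(BJ)/def2-SVP in the gas phase stands at 67.2 kcal/mol above the complex of the two partners; C3-C5 is 2.42 Å long (bond order 0.04), C1-N6 is 1.95 Å long (0.23), C3-C1 is 1.88 Å long (0.73).

Where does the transition state lie? The transition state lies at 44% of the stretch of the path in which the bonds change. For the height of the climb, the calculation reports a barrier in electronic energy above the complex of the two partners at ωB97M-V/def2-TZVP//B3LYP-D3(BJ)/def2-SVP in the gas phase that comes to 87.6 kcal/mol. The path itself has a barrier in electronic energy above the complex of the two partners at B3LYP-D3(BJ)/def2-SVP in the gas phase that comes to 83.2 kcal/mol. The blind forecast of 62.0 kcal/mol for the barrier in electronic energy above the complex of the two partners at B3LYP-D3(BJ)/def2-SVP in the gas phase was 21.2 kcal/mol too low.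

The blind forecast that the transition state would be central holds: judged by how far the bond changes have come at the transition state, 42% on average (under 40% early, over 60% late), the transition state is central; the per cent of the stretch says where it lies on the way, which is another measure. At the transition state, C3-C5 is less advanced than C1-N6, and C3-C1 is further along than C3-C5 at the transition state. Each bond also has its own midpoint on the path: C3-C1 is half changed at 41% of the stretch of the path in which the bonds change; C1-N6 is half changed at 47% of that stretch; C3-C5 is half changed at 55% of that stretch. Turning to the sequence, the blind forecast that C1-N6 would change before C3-C1 along the path is one that the numbers lean against: they put C3-C1 ahead, though not by enough on every measure for a firm call. As for the shape of the path, the forecast that the path would run in two stages does not hold: the path runs in one stage.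

On the far side of the saddle point, the atoms to look at are C3, C5 and N6. 98% into the stretch of the path in which the bonds change, the electronic energy at B3LYP-D3(BJ)/def2-SVP in the gas phase stands at 11.0 kcal/mol above the complex of the two partners; C3-C5 is 1.67 Å long (bond order 0.94), C1-N6 is 1.44 Å long (0.99), C3-C1 is 2.46 Å long (0.01). The point at 98% of that stretch is not the path's end: its energy stands 23.8 kcal/mol above the minimum at the product end of the path. The calculation gives a -12.8 kcal/mol reaction energy in electronic energy between the minima at the two ends of the path at B3LYP-D3(BJ)/def2-SVP in the gas phase.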